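A: The forecaster's first thought on seeing `N/[CH:4]=[CH:9]\[C-:6]=[NH2+:8]` and `N[CH:4]1[C:6]([NH2:8])=[CH:9]1` was that a chain would have to fold its two ends onto each other. C4 and C6 are both joined to C9, so a bond between them makes a three-membered ring.

B: And what did it make of the two nitrogens?

A: The forecaster pictured the open chain as a delocalised system that should be well stabilised. It reasoned that the amino nitrogen on C4 would push electrons into the chain, and, mistakenly, that N8 would take up the lone pair of C6; in fact that pair stays on carbon, and N8 donates its own lone pair to C6.

B: So closing the ring would give all that up?

A: The forecaster thought so. It reasoned that the delocalisation would be lost, and that the double bond would end up localised inside a small ring. It argued that both nitrogens would resist the rotation that closure needs. The climb was therefore expected to be a costly one.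

B: And the look of the saddle point?

A: The forecaster reasoned that the new bond would pay back only once C4 and C6 stood close. It expected a transition state like the product, with the chain already bent out of its plane.

B: Then to the geometry. How close are the two carbons at the top?

A: The reacting atoms form a ring of three there, and the optimised structure has C4-C6 measuring 1.93 Å at the transition state, against C4-C6 measuring 1.50 Å at the product end of the path. On that distance, the blind forecast of 1.95 Å for C4-C6 at the transition state came out 0.02 Å too long, which counts as a hit.

B: Is it a true saddle point?

A: The vibrational analysis shows a single imaginary frequency of 493i cm-1.

B: Before you quote bond orders, say what they are.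

A: Throughout, by bond order is meant the Wiberg bond order in the IAO basis, by charge the IAO charge, at B3LYP-D3(BJ)/def2-SVP. The new contact shows a bond order of 0.49 for C4-C6 at the transition state, and C4-C6 has covered 50% of the way to its product bond order. Around it the calculation finds a bond order of 1.57 for C6-C9, a bond order of 1.21 for C4-C9 and a bond order of 1.33 for C6-N8.

B: Do these changes come in steps?

A: Along the path the bonds change in one stage. As to where the saddle point lies on the way, the blind forecast that the transition state would be late does not hold: the transition state is central.

B: And the charges on the two carbons that join?

A: The population analysis has C6 with a charge of -0.22 e at the reactant end of the path and C6 with a charge of -0.12 e at the transition state. Its partner appears as C4 with a charge of 0.05 e at the reactant end of the path and C4 with a charge of 0.07 e at the transition state.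

B: Now the energies. By which convention?

A: Here the level is ωB97M-V/def2-TZVP//B3LYP-D3(BJ)/def2-SVP in the gas phase and the energies are given in electronic energy, unless something else is named; a barrier is counted from the minimum at the reactant end of the path. Between chain and ring the calculation gives a reaction energy in electronic energy between the minima at the two ends of the path at ωB97M-V/def2-TZVP//B3LYP-D3(BJ)/def2-SVP in the gas phase that comes to 10.6 kcal/mol.

B: How high is the climb?

A: Closure of the ring meets a barrier of 33.9 kcal/mol in electronic energy above the minimum at the reactant end of the path at ωB97M-V/def2-TZVP//B3LYP-D3(BJ)/def2-SVP in the gas phase. The blind forecast of 42.0 kcal/mol for the barrier in electronic energy above the minimum at the reactant end of the path at ωB97M-V/def2-TZVP//B3LYP-D3(BJ)/def2-SVP in the gas phase came out 8.1 kcal/mol too high.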